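Question: for the endo addition of `[CH2-]/[N+](C)=C\C#N` to `C/C=C/[N+](=O)[O-]`, which gives `C[C@@H]1CN(C)[C@H](C#N)[C@H]1[N+](=O)[O-]`, follow the changing bonds along the computed path and state where the transition state lies and how high it is.

Answer. Start with what the drawn structures show. In `C/[N+:2]([CH2-:1])=[CH:7]/C#N` the nitrogen N2 carries a formal positive charge and a methyl group, and it stands between two carbon ends. One end, C1, is a methylene carbon with a formal negative charge and only hydrogen atoms on it. The other end, C7, bears one hydrogen and a cyano group. In `C/[CH:4]=[CH:3]/[N+](=O)[O-]` the two alkene carbons are also unlike. C3 bears the nitro group, and C4 bears a methyl group. The labelled reaction is `C/[N+:2]([CH2-:1])=[CH:7]/C#N.C/[CH:4]=[CH:3]/[N+](=O)[O-]>>C[N:2]1[CH2:1][C@@H:4](C)[C@H:3]([N+](=O)[O-])[C@H:7]1C#N`.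

In the product the cyano-bearing carbon is joined to the nitro-bearing carbon, and the methylene carbon is joined to the methyl-bearing carbon. Two bonds form. C7-C3 forms, and C1-C4 forms. C3-C4 drops to a single bond, and so does N2-C7. The product holds a five-membered ring made of one nitrogen and four carbons, with the nitro and cyano groups on neighbouring ring carbons.

Three things are open. Do the two new bonds change together or one after the other? Where on the path does the transition state lie? How high is the barrier?

Two conventions are needed for what comes next. On the description of bonding, the bond orders are of Wiberg's kind, in the IAO basis and the charges are IAO charges. On the energies, barriers are counted from the complex of the two partners; unless something else is named they are given in electronic energy, in the gas phase, at B3LYP-D3(BJ)/def2-SVP.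

Now walk from the reactant end toward the product end, and look each time at the two carbon-carbon contacts that are to become bonds. The top of the energy profile is the natural place to stop, and the thing to read there is the separation at the methylene end against that at the cyano end: at 37% of the stretch of the path in which the bonds change the electronic energy at B3LYP-D3(BJ)/def2-SVP in the gas phase is 5.4 kcal/mol above the complex of the two partners, with C7-C3 at 2.62 Å (bond order 0.16), C1-C4 at 2.23 Å (0.35). This is also the position of the saddle point, as the transition state lies at 37% of the stretch of the path in which the bonds change. For the height of this endo transition state the geometry level yields a barrier of 5.4 kcal/mol in electronic energy above the complex of the two partners at B3LYP-D3(BJ)/def2-SVP in the gas phase. A single-point energy on the same geometries returns a barrier of 6.5 kcal/mol in electronic energy above the complex of the two partners at ωB97M-V/def2-TZVP//B3LYP-D3(BJ)/def2-SVP in the gas phase.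

Beyond the top, the same two contacts remain the things to watch, along with the energy relative to the starting complex. Stopping again nearer the product end, at 75% of the stretch of the path in which the bonds change the electronic energy at B3LYP-D3(BJ)/def2-SVP in the gas phase is 12.4 kcal/mol below the complex of the two partners, with C7-C3 at 2.16 Å (bond order 0.52), C1-C4 at 1.62 Å (0.90).

That leaves the question of sequence for the two new bonds, and the computed bond orders settle it: along the path C1-C4 changes before C7-C3.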